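`CO[C:3](C)=[C:9]=O.FC(F)C[CH:7]=[O:4]`

C3 of the ketene carries a methoxy group and a methyl group and holds no hydrogen; a double bond joins it to C9, the central ketene carbon. C9 bears only one other atom, a terminal oxygen, joined by a second double bond, so C9 has two double bonds and no substituent of its own. The partner is an aldehyde. Its carbonyl carbon C7 carries one hydrogen and a methylene group, is double-bonded to O4, and has two fluorine atoms on the second carbon out along the chain. The reaction as drawn is `CO[C:3](C)=[C:9]=O.FC(F)C[CH:7]=[O:4]>>CO[C@@:3]1(C)[C:9](=O)[O:4][C@H:7]1CC(F)F`.

Reading the two sides atom by atom gives the bond changes. C3-C7 forms, a new carbon-carbon bond between the substituted ketene end and the aldehyde carbon. C9-O4 forms, a new carbon-oxygen bond between the central ketene carbon and the aldehyde oxygen. Two bonds form and no atom leaves either partner, so the product holds every atom of both molecules. C3-C9 drops to a single bond. C7-O4 drops to a single bond. The product contains a four-membered ring, a lactone, made up of C3, C9, O4 and C7. The terminal oxygen on C9 stays as the carbonyl oxygen of that lactone, and O4 is the ring oxygen. C3 now has four carbon or oxygen neighbours: the methoxy oxygen, the methyl carbon, C9 and C7. C7 has the hydrogen, the methylene carbon, O4 and C3. Both are drawn as stereocentres in the product.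

No structure was relaxed in a solvent: each number there rests on single points at the gas-phase geometries and is set against the gas phase; energies are electronic, at B3LYP-D3(BJ)/def2-SVP, the barrier counted from the complex of the two partners; 0.5 kcal/mol or less counts as about the same. The calculation arrives at a barrier of 20.5 kcal/mol in the gas phase. In the conductor-like model acetonitrile lowers the barrier by 1.3 kcal/mol and toluene lowers it by 0.7 kcal/mol. In SMD acetonitrile lowers the barrier by 1.4 kcal/mol and toluene lowers it by 0.7 kcal/mol. The conductor-like model and SMD lie within 0.5 kcal/mol of each other in the barrier, for each solvent. The charges are IAO charges. As drawn, the labelled atoms are C3 and C9 of the ketene and C7 and O4 of the aldehyde, and at them C3-C7 and C9-O4 form and C3-C9 and C7-O4 drop to single bonds. At the transition state the labelled atoms bear about as much charge, signs aside, as at the reactant end of the path: within 0.10 e. Of every 100 of the 8,461 steps computed alike whose labelled atoms bear about as much charge, signs aside, at the transition state, within 0.10 e, acetonitrile in the conductor-like model lowers the barrier in 54, leaves it about the same in 33 and raises it in 13: this step is one of the 54 with the lower barrier; in SMD acetonitrile lowers this step's barrier.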